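Begin with the groups that sit on and next to the reacting atoms, in the reaction as drawn: `C[CH:5](O)[CH:7](C)[NH2:6].[H]/[N:4]=[CH:8]/C>>[H]/[N:6]=[CH:7]\C.C[CH:8]([NH2:4])[CH:5](C)O`. The steps classed with this one are steps that start from two molecules, taken from a public data set and computed anew; they share one pattern of bonds with it: a carbon-carbon bond forms, a hydrogen-nitrogen bond forms, a carbon-carbon bond breaks, a hydrogen-nitrogen bond breaks, a carbon-nitrogen single bond becomes a double bond and a carbon-nitrogen double bond becomes a single bond. Of a structure only the changing bonds, and which of them have an atom in common, decide on membership; 10 non-hydrogen atoms is the largest member's size. What do you have on the left? One molecule is an amino alcohol. Its C5 bears a hydroxyl group, a methyl group and a hydrogen, and its C7 bears a methyl group, a hydrogen and the amino group, whose nitrogen is N6, with H6 as one of its two hydrogens. C5 and C7 are bonded to each other. The other molecule is an imine: N4 is doubly bonded to C8 and bears one hydrogen, and C8 bears a methyl group and a hydrogen. Which bonds change? C5-C7 breaks and C5-C8 forms. H6-N6 breaks and N4-H6 forms. C7-N6 rises to a double bond, and C8-N4 drops to a single bond. At the saddle point, C5, C7, N6, H6, N4 and C8 form a ring of six atoms. And what is new on the right? C7 and N6 now make up a new imine, with one hydrogen on N6. C8 now bears C5 and an amino group that holds H6, and this new amino alcohol is `CC(N)C(C)O`, the plain structure you started from. One level throughout, B3LYP-D3(BJ)/def2-SVP, gas phase, geometries and harmonic frequencies included; in this class two molecules meet at the saddle point; each barrier is taken from the separated molecules. A barrier with zero-point energy is the electronic barrier plus the change in the energy that vibrations retain at absolute zero. This step's barrier goes from 66.9 kcal/mol in electronic energy to 64.9 kcal/mol with zero-point energy: by -2.0 kcal/mol. 91 steps of the class are counted: their median correction is -1.6 kcal/mol, and four of five run from -3.0 kcal/mol to -0.1 kcal/mol; this step's correction lies inside that range. Taking 1.6 kcal/mol off the electronic barrier of each of these steps gave the one with zero-point energy to within 1.5 kcal/mol in at least four cases in five: the margin to keep. Tried on this step: 66.9 kcal/mol with 1.6 kcal/mol taken off comes to 65.3 kcal/mol; the calculation gives 64.9 kcal/mol: 0.4 kcal/mol off, inside the margin. B3LYP-D3(BJ)/def2-SVP puts this step's electronic barrier too low: on the same geometries ωB97M-V/def2-TZVP gives 80.0 kcal/mol.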